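Reading the drawing before anything else: `COC(=O)C[N:3]=[N+:5]=[N-:8].C1COC([C:1]#[N:9])O1>>COC(=O)C[n:3]1[n:5][n:8][n:9][c:1]1C1OCCO1`. N3 is the azide nitrogen that carries a methylene, and that methylene is joined to a methyl ester group. N5 stands in the middle of the azide chain, and N8 is its open end, bonded to no other atom. On the other molecule, C1 and N9 are the two atoms of the cyano group, joined by a triple bond. N9 has no further substituent. C1 is attached to the ring carbon bonded to both oxygens of a five-membered ring.

The step drawn here, read from left to right, is a 1,3-dipolar cycloaddition of an organic azide to a cyano group.

Two bonds form, N3-C1 and N8-N9. Each end of the azide chain meets one atom of the cyano group, so a new ring closes. The product is a single molecule built on a five-membered ring of four nitrogens and one carbon. C1 still carries the oxygen ring in the product, and N3 still carries the methylene with its ester.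

The saddle point and the minima on both sides were optimised at B3LYP-D3(BJ)/def2-SVP. Every other level here is a single point on those geometries. Open questions: How high is the saddle point above the two separated molecules? What happens to that number at B3LYP-D3(BJ)/def2-TZVP, and what at ωB97X-D/def2-TZVP? And how far apart do the two sides of the reaction lie at each of the three levels?

Convention for everything below: energies are given in electronic energy at B3LYP-D3(BJ)/def2-SVP in the gas phase and a barrier is counted from the separated molecules, unless something else is named.

Shifts go down in these notes ahead of the barriers themselves, and the basis set comes up to begin with. In electronic energy in the gas phase, the change from B3LYP-D3(BJ)/def2-SVP to B3LYP-D3(BJ)/def2-TZVP//B3LYP-D3(BJ)/def2-SVP raises the barrier, counted from the separated molecules, by 6.2 kcal/mol. Now the other functional, on the basis set of the previous line: in electronic energy in the gas phase, the change from B3LYP-D3(BJ)/def2-SVP to ωB97X-D/def2-TZVP//B3LYP-D3(BJ)/def2-SVP raises the barrier, counted from the separated molecules, by 9.5 kcal/mol.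

Then the barriers themselves, same order of levels. With the saddle point and the minima on both sides kept as optimised at B3LYP-D3(BJ)/def2-SVP, the barrier in electronic energy above the separated molecules in the gas phase comes to 12.7 kcal/mol at B3LYP-D3(BJ)/def2-SVP, 18.9 kcal/mol at B3LYP-D3(BJ)/def2-TZVP and 22.2 kcal/mol at ωB97X-D/def2-TZVP.

What about the two ends of the step, reactants against product? The geometry's own level comes with a -40.2 kcal/mol reaction energy at B3LYP-D3(BJ)/def2-SVP in the gas phase, in electronic energy, between the separate, relaxed molecules of the two sides. Next comes a -31.0 kcal/mol reaction energy at B3LYP-D3(BJ)/def2-TZVP//B3LYP-D3(BJ)/def2-SVP in the gas phase, in electronic energy, between the separate, relaxed molecules of the two sides. The third of the set is a -37.7 kcal/mol reaction energy at ωB97X-D/def2-TZVP//B3LYP-D3(BJ)/def2-SVP in the gas phase, in electronic energy, between the separate, relaxed molecules of the two sides.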